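The forecaster could see the structures and the bonds that change; it could see no number of the calculation. What lay before it was this step: `CO[C:5](=[CH2:2])/[CH:3]=[CH:9]/CCC/[CH:4]=[CH:7]/F>>CO[C:5]1=[CH:3][C@@H:9]2CCC[C@@H:4]2[C@@H:7](F)[CH2:2]1`.

The step drawn here, read from left to right, is an intramolecular Diels-Alder reaction.

Read from the drawing, C2, C5, C3 and C9 make up the diene, with the methoxy group on C5. C4 and C7 are the alkene, with the fluorine on C7, and three methylene groups link C9 to C4. Two bonds form, C2-C7 and C9-C4. C5-C3 rises to a double bond, while C2-C5, C3-C9 and C7-C4 each drop to a single bond. The product holds a six-membered ring fused to a five-membered ring.

What must be asked from here? How high is the barrier, how long is each forming bond at the saddle point, and where on the path does that point lie?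

The forecaster reasoned that the methoxy group on C5 would make the diene electron-rich. It judged that the fluorine on C7 would leave the alkene essentially unactivated. The forecaster reasoned that this pairing would set the height of the barrier. The forecaster argued that the short tether would force C9-C4 to form across a five-membered ring. It expected C9-C4 to be the shorter bond at the transition state and C2-C7 the longer one. The transition state should sit near the midpoint of the path.

Is there one saddle point to ask about, or several? In the calculation, the path has a single stage, and its transition state has a single imaginary frequency of 552i cm-1. Its ring fusion is cis.

How high is the climb to that point? A convention comes in here: unless something else is named, barriers are counted from the minimum at the reactant end of the path and given in electronic energy, in the gas phase, at ωB97M-V/def2-TZVP//B3LYP-D3(BJ)/def2-SVP. Does the surrounding medium move the barrier? The barrier, counted from the reactant at its lowest located minimum, moves by 0.3 kcal/mol on the way from the gas phase into the SMD (solvation model based on density) continuum model of toluene, at B3LYP-D3(BJ)/def2-SVP, in electronic energy: the two values count as about the same. The barrier, counted from the reactant at its lowest located minimum, moves by 0.1 kcal/mol on the way from the gas phase into the SMD (solvation model based on density) continuum model of acetonitrile, at B3LYP-D3(BJ)/def2-SVP, in electronic energy: the two values count as about the same. Does the answer hang on the method? Level after level on the same structures (the saddle point and the minima on both sides, from B3LYP-D3(BJ)/def2-SVP), the barrier in electronic energy above the minimum at the reactant end of the path in the gas phase reads 24.8 kcal/mol at B3LYP-D3(BJ)/def2-SVP, 28.9 kcal/mol at M06-2X/6-311+G(d,p), 27.5 kcal/mol at M06-2X/6-31G(d), 30.1 kcal/mol at M06-2X/def2-TZVP and 30.4 kcal/mol at ωB97M-V/def2-TZVP. The blind forecast of 25.0 kcal/mol for the barrier in electronic energy above the minimum at the reactant end of the path at ωB97M-V/def2-TZVP//B3LYP-D3(BJ)/def2-SVP in the gas phase came out 5.4 kcal/mol too low. And what separates the two ends of the path? The calculation has a reaction energy of -38.9 kcal/mol in electronic energy between the minima at the two ends of the path at ωB97M-V/def2-TZVP//B3LYP-D3(BJ)/def2-SVP in the gas phase.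

Now the geometry, one forming bond at a time. The optimised structure has C2-C7 at 2.14 Å at the transition state, and then C2-C7 at 1.52 Å at the product end of the path. The blind forecast of 2.35 Å for C2-C7 at the transition state came out 0.21 Å too long. Across the tether the structure has C9-C4 at 2.29 Å, and then C9-C4 at 1.55 Å at the product end of the path. The blind forecast of 2.15 Å for C9-C4 at the transition state came out 0.14 Å too short, which counts as a hit. But the forecast that C9-C4 would be the shorter forming bond at the transition state does not hold: C2-C7 is the shorter.

Lengths alone leave the place on the path open, so a further measure is needed. Charges are IAO charges and bond orders are Wiberg bond orders in the IAO basis, at B3LYP-D3(BJ)/def2-SVP. Has charge moved on the carbons that join across the new bonds? The computed values give C2 with a charge of -0.41 e at the reactant end of the path, against C2 with a charge of -0.34 e at the transition state. The carbon bearing the fluorine appears as C7 with a charge of 0.15 e at the reactant end of the path, against C7 with a charge of 0.16 e at the transition state.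

What of the bonds themselves at the saddle point? The forming pair shows a C2-C7 bond order of 0.41 and a C9-C4 bond order of 0.33. In the diene the calculation has a C5-C3 bond order of 1.32, a C2-C5 bond order of 1.40 and a C3-C9 bond order of 1.50. The alkene stands at a C7-C4 bond order of 1.46. Which motion carries the saddle point? Of the stretching of the two forming bonds in the imaginary mode, C2-C7 makes up 60%.

How much of the road is covered, then? C2-C7 has covered 41% of the way to its product bond order at the transition state, and C9-C4 has covered 34% of the way to its product bond order. The two forming bonds have made 38% of their change in bond order on average. The blind forecast that the transition state would be central does not hold: the transition state is early.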